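A: Two bonds are at stake in `CO[C:1]([CH2:4][C@H:3](C)[CH:8]=[CH2:7])=[CH2:2]>>CO[C:1](=[CH2:4])[CH2:2][CH2:7]/[CH:8]=[CH:3]/C`: C7-C2 forms and C3-C4 breaks.

B: What else does the drawing ask for?

A: C8-C3 rises to a double bond and C4-C1 rises to a double bond, while C7-C8 drops to a single bond and C1-C2 drops to a single bond. The six carbons run as a chain from C2 through C1, C4, C3 and C8 to C7. C1 carries the methoxy group and C3 the methyl group, on both sides of the arrow.

B: Give the step its name.

A: The step drawn here, read from left to right, is a Cope rearrangement.

B: And the structures behind the energies?

A: The saddle point and the minima on both sides were optimised at B3LYP-D3(BJ)/def2-SVP. At the saddle point the reacting atoms form a ring of six atoms, a chair. Every other level is a single point on those geometries.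

B: Then two things are open. How far does the barrier at this saddle point differ from level to level, and how high is it at each one?

A: One convention comes beforehand: the level is B3LYP-D3(BJ)/def2-SVP in the gas phase, the energies are given in electronic energy and a barrier is counted from the reactant at its lowest located minimum, unless something else is named.

B: Take the differences now. What does ωB97M-V/def2-TZVP do?

A: For this step, from B3LYP-D3(BJ)/def2-SVP to ωB97M-V/def2-TZVP//B3LYP-D3(BJ)/def2-SVP the barrier, counted from the reactant at its lowest located minimum, rises by 6.0 kcal/mol; both barriers are in electronic energy in the gas phase.

B: And ωB97X-D/def2-SVP?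

A: On the same structures, from B3LYP-D3(BJ)/def2-SVP to ωB97X-D/def2-SVP//B3LYP-D3(BJ)/def2-SVP the barrier, counted from the reactant at its lowest located minimum, rises by 5.9 kcal/mol; both barriers are in electronic energy in the gas phase.

B: Now the barriers themselves, in the same order of levels, starting at the level of the geometry.

A: The calculation gives a barrier of 34.9 kcal/mol at B3LYP-D3(BJ)/def2-SVP in the gas phase, in electronic energy, above the reactant at its lowest located minimum.

B: The next one?

A: Next comes a barrier of 40.9 kcal/mol at ωB97M-V/def2-TZVP//B3LYP-D3(BJ)/def2-SVP in the gas phase, in electronic energy, above the reactant at its lowest located minimum.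

B: And the third?

A: The saddle point stands at a barrier of 40.8 kcal/mol at ωB97X-D/def2-SVP//B3LYP-D3(BJ)/def2-SVP in the gas phase, in electronic energy, above the reactant at its lowest located minimum.

B: That leaves the two ends of the step. What separates the open chain with its new bond from the one we started with?

A: The step comes out with a reaction energy of -2.3 kcal/mol at B3LYP-D3(BJ)/def2-SVP in the gas phase, in electronic energy, between the reactant and the product, each at its lowest located minimum.

B: At the other two levels, in that order?

A: The computed values are a reaction energy of -1.4 kcal/mol at ωB97M-V/def2-TZVP//B3LYP-D3(BJ)/def2-SVP in the gas phase, in electronic energy, between the reactant and the product, each at its lowest located minimum, and then a reaction energy of -2.1 kcal/mol at ωB97X-D/def2-SVP//B3LYP-D3(BJ)/def2-SVP in the gas phase, in electronic energy, between the reactant and the product, each at its lowest located minimum.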